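`C/[N:6]=[C:8](\c1ccc(F)cc1)[O:7][C:5](C)=O`

N6-C5 forms and O7-C5 breaks in the step `C/[N:6]=[C:8](\c1ccc(F)cc1)[O:7][C:5](C)=O>>C[N:6]([C:8](c1ccc(F)cc1)=[O:7])[C:5](C)=O`. The step drawn here, read from left to right, is a Mumm rearrangement. The reactant is an open-chain molecule in which C8 carries a para-fluorophenyl ring, is double-bonded to N6 and is single-bonded to O7. N6 bears a methyl group and has C8 as its only other partner. O7 links C8 to C5, the carbonyl carbon of an acetyl group. The product is an imide whose nitrogen, N6, carries three carbon substituents: the methyl group, C5 and C8. C5 belongs to the acetyl group, and C8 is the carbonyl carbon of a para-fluorobenzoyl group, with O7 as its carbonyl oxygen. Reactant and product are isomers, and neither side carries a formal charge. The acetyl carbon C5 passes from O7 to N6. On the other side of the same nitrogen and oxygen, C8-O7 rises to a double bond and C8-N6 drops to a single bond. Electronic energies in the gas phase are used throughout; the geometries come from B3LYP-D3(BJ)/def2-SVP and stay the same at both levels; reaction energies are differences between the reactant and the product, each at its lowest located minimum. At B3LYP-D3(BJ)/def2-SVP this step's reaction energy is -19.0 kcal/mol; at ωB97M-V/def2-TZVP it is -16.2 kcal/mol; that is a shift of +2.8 kcal/mol. Over 147 counted steps of this class, shifts run from +1.5 kcal/mol to +3.1 kcal/mol in eight cases of ten, with a median of +2.3 kcal/mol; this step is among those counted and lies inside that span. For a further step in this class, the class's rule gives that step's reaction energy at ωB97M-V/def2-TZVP as the one at B3LYP-D3(BJ)/def2-SVP plus 2.3 kcal/mol, usually to within 0.8 kcal/mol (how far that span reaches from its median); it is the shift's spread that the margin measures: how near either level comes to the true value is another matter. Worked on this step, -19.0 kcal/mol plus 2.3 kcal/mol makes -16.7 kcal/mol; the calculation at ωB97M-V/def2-TZVP has -16.2 kcal/mol, 0.5 kcal/mol away, inside the margin.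

How often such an estimate holds was counted on some computed cases of the class; for further cases it may hold less often.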